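`CN=[C:6]=[N:8]C.N#Cc1cccc([C:9](=[O:10])[OH:3])c1>>C/N=[C:6](/[NH:8]C)[O:10][C:9](c1cccc(C#N)c1)=[O:3]`

`C[N:8]=[C:6]=[N:7]C.COc1cccc([C:9](=[O:10])[OH:3])c1>>COc1cccc([C:9]([O:10]/[C:6]([NH:8]C)=[N:7]\C)=[O:3])c1`

Each of the two reactions drawn here, read from left to right, is an addition of a carboxylic acid to a carbodiimide over a ring of six, giving the O-acylisourea.

The single change between the two structures lies on the aromatic ring of the acid: the 3-cyanophenyl member carries a cyano group where the 3-methoxyphenyl member carries a methoxy group. The carbodiimide partner is the same in both members: its central carbon C6 is doubly bonded to two nitrogen atoms, N8 among them, and each nitrogen bears a methyl group. Each acid is a substituted benzoic acid whose carboxyl carbon C9 holds the doubly bonded oxygen O10 and the hydroxyl oxygen O3, with the hydrogen H3 on O3. Two bonds form, N8-H3 and C6-O10, and one breaks, O3-H3. Going from the drawn reactants to the drawn product, N8-C6 drops to a single bond, O10-C9 drops to a single bond, and C9-O3 rises to a double bond. The changed group stands on the ring carbon meta to the one that bears C9, on no atom that gains or loses a bond and next to none. In each product, O10 links C6 to C9. C6 also carries N8, now with the former H3 and its methyl group, and keeps a double bond to the second nitrogen. C9 carries the doubly bonded O3 and the aromatic ring, with the cyano or methoxy group in its original position.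

Both levels use one set of geometries, optimised at B3LYP-D3(BJ)/def2-SVP; a barrier means, for both members, the height above the separated molecules; a gap is called only where it is larger than 1.0 kcal/mol; the barriers are given in electronic energy, in the gas phase.

At M06-2X/def2-TZVP, the 3-cyanophenyl member has a barrier of 5.5 kcal/mol and the 3-methoxyphenyl member one of 8.0 kcal/mol: the two lie 2.5 kcal/mol apart, and the 3-cyanophenyl member has the lower barrier.

For the 3-cyanophenyl member the barrier at ωB97M-V/def2-TZVP is 3.8 kcal/mol, for the 3-methoxyphenyl member it is 6.4 kcal/mol: the 3-cyanophenyl member has the lower barrier, by 2.6 kcal/mol.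

Going from M06-2X/def2-TZVP to ωB97M-V/def2-TZVP, the barrier of the 3-cyanophenyl member moves by -1.7 kcal/mol, that of the 3-methoxyphenyl member by -1.6 kcal/mol: the gap (the 3-methoxyphenyl member's barrier less the 3-cyanophenyl member's) goes from +2.5 kcal/mol to +2.6 kcal/mol and so moves by 0.1 kcal/mol.

Across 37 counted pairs of 37 reactions in this class, the same change of level moves a barrier by 1.5 kcal/mol in the median and a pair's gap by 0.2 kcal/mol, sizes without sign; eight of ten gaps move by 0.3 kcal/mol or less; 19 of the pairs have a gap that is called at M06-2X/def2-TZVP: at ωB97M-V/def2-TZVP the order is kept in 19 of these, turned round in none and too close to call in none; the class's count takes in this pair too.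

With a further pair of the class in view, the gap at ωB97M-V/def2-TZVP is usually found within 0.3 kcal/mol of the gap at M06-2X/def2-TZVP; the barriers themselves move at least twice as far: 1.5 kcal/mol in the median against 0.2 kcal/mol; the 0.3 kcal/mol comes from the spread of the gaps' moves and says nothing of the error of either level.

For this pair the gap's move is 0.1 kcal/mol: within the 0.3 kcal/mol that covers eight cases of ten; and the order stands: the lower barrier is the 3-cyanophenyl member's at M06-2X/def2-TZVP and at ωB97M-V/def2-TZVP.

How often such an estimate holds was counted on some computed cases of the class; for further cases it may hold less often.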